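`CO[c:7]1o[cH:6][cH:8][cH:3]1.C/[CH:1]=[CH:9]/C=O`

Let us draw the ring of atoms in which the bonds change. At the saddle point the reacting atoms close a ring of six: C7, C3, C8 and C6 from the furan `COc1ccco1`, C9 and C1 from the enal `C/C=C/C=O`. With labels the step reads `CO[c:7]1o[cH:6][cH:8][cH:3]1.C/[CH:1]=[CH:9]/C=O>>CO[C@:7]12O[C@H:6]([CH:8]=[CH:3]1)[C@H:9](C=O)[C@H:1]2C`. C7 carries the methoxy group, C1 the methyl group, C9 the aldehyde group. Two bonds form: C7-C1 forms and C6-C9 forms. Inside the furan, C7-C3 drops to a single bond and C8-C6 drops to a single bond, while C3-C8 rises to a double bond. In the enal, C1-C9 drops to a single bond. The furan oxygen stays between C7 and C6 and becomes the bridge of the bicyclic product `CO[C@@]12C=C[C@@H](O1)[C@H](C=O)[C@H]2C`. The saddle point that we have is endo, with the enal s-cis.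

Now we need an energy, and with it a convention. For everything we write on the board from here on, energies are given in electronic energy at B3LYP-D3(BJ)/def2-SVP in the gas phase, unless something else is named, and a barrier is counted from the separated molecules. How high is the saddle point at the level that found it? The optimisation comes with a barrier of 17.3 kcal/mol in electronic energy above the separated molecules at B3LYP-D3(BJ)/def2-SVP in the gas phase. Across the step we note a reaction energy in electronic energy between the separate, relaxed molecules of the two sides at B3LYP-D3(BJ)/def2-SVP in the gas phase that comes to -8.6 kcal/mol.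

What do other levels make of these same structures? We keep the basis set of the geometry for a start. The single points yield a barrier of 13.9 kcal/mol in electronic energy above the separated molecules at PBE0-D3(BJ)/def2-SVP//B3LYP-D3(BJ)/def2-SVP in the gas phase. As for the shift, set against B3LYP-D3(BJ)/def2-SVP, PBE0-D3(BJ)/def2-SVP//B3LYP-D3(BJ)/def2-SVP lowers the barrier, counted from the separated molecules, by 3.5 kcal/mol, both in electronic energy in the gas phase. For the step as a whole this level has a reaction energy in electronic energy between the separate, relaxed molecules of the two sides at PBE0-D3(BJ)/def2-SVP//B3LYP-D3(BJ)/def2-SVP in the gas phase that comes to -17.1 kcal/mol.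

Next on the board is a barrier of 19.0 kcal/mol in electronic energy above the separated molecules at M06-2X/6-311+G(d,p)//B3LYP-D3(BJ)/def2-SVP in the gas phase. In the shift column we write that set against B3LYP-D3(BJ)/def2-SVP, M06-2X/6-311+G(d,p)//B3LYP-D3(BJ)/def2-SVP raises the barrier, counted from the separated molecules, by 1.7 kcal/mol, both in electronic energy in the gas phase. Beside it stands a reaction energy in electronic energy between the separate, relaxed molecules of the two sides at M06-2X/6-311+G(d,p)//B3LYP-D3(BJ)/def2-SVP in the gas phase that comes to -13.0 kcal/mol.

With that same basis set we also have a barrier of 21.9 kcal/mol in electronic energy above the separated molecules at ωB97X-D/6-311+G(d,p)//B3LYP-D3(BJ)/def2-SVP in the gas phase. Here, set against B3LYP-D3(BJ)/def2-SVP, ωB97X-D/6-311+G(d,p)//B3LYP-D3(BJ)/def2-SVP raises the barrier, counted from the separated molecules, by 4.5 kcal/mol, both in electronic energy in the gas phase. The two sides are separated by a reaction energy in electronic energy between the separate, relaxed molecules of the two sides at ωB97X-D/6-311+G(d,p)//B3LYP-D3(BJ)/def2-SVP in the gas phase that comes to -12.5 kcal/mol.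

One row is left, and it holds a barrier of 21.4 kcal/mol in electronic energy above the separated molecules at ωB97M-V/def2-TZVP//B3LYP-D3(BJ)/def2-SVP in the gas phase. The step itself comes with a reaction energy in electronic energy between the separate, relaxed molecules of the two sides at ωB97M-V/def2-TZVP//B3LYP-D3(BJ)/def2-SVP in the gas phase that comes to -13.7 kcal/mol. For the shift column, set against B3LYP-D3(BJ)/def2-SVP, ωB97M-V/def2-TZVP//B3LYP-D3(BJ)/def2-SVP raises the barrier, counted from the separated molecules, by 4.0 kcal/mol, both in electronic energy in the gas phase.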